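A: Two bonds are at stake in `CS[C:4](=[S:1])[O:7][c:5]1ccccc1Oc1ccccc1>>CS[C:4]([S:1][c:5]1ccccc1Oc1ccccc1)=[O:7]`: C5-S1 forms and C5-O7 breaks.

B: What else does the drawing say about the atoms around those two bonds?

A: C5 is a ring carbon of the aryl group, and the ring carbon beside it carries a phenoxy group. C4 holds a methylthio group in both structures, and it is bonded to both S1 and O7 on each side of the arrow. The aryl group leaves O7 and arrives on S1. O7-C4 rises to a double bond, and C4-S1 drops to a single bond.

A: As drawn, from left to right, this step is a 1,3 shift of an aryl group from oxygen to sulfur in O-aryl thiono compounds.

B: Then I have some questions. How high is the barrier? From which starting point is it counted? How far does it move with the level of theory, and how far with a surrounding medium?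

A: Take the height. Here the level is ωB97M-V/def2-TZVP//B3LYP-D3(BJ)/def2-SVP in the gas phase, energies are told in electronic energy and a barrier is measured from the reactant at its lowest located minimum, save where something else is named. For this shift of the aryl group the calculation finds a 42.6 kcal/mol barrier at ωB97M-V/def2-TZVP//B3LYP-D3(BJ)/def2-SVP in the gas phase, in electronic energy, above the reactant at its lowest located minimum.

B: From where else can the count start?

A: The path has a minimum at its reactant end, and that minimum is a starting point of its own. Counted from it, the step has a 42.6 kcal/mol barrier at ωB97M-V/def2-TZVP//B3LYP-D3(BJ)/def2-SVP in the gas phase, in electronic energy, above the minimum at the reactant end of the path.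

B: Now keep the geometries and change the level. What comes out?

A: With the saddle point and the minima on both sides kept as optimised at B3LYP-D3(BJ)/def2-SVP, the barrier in electronic energy above the reactant at its lowest located minimum in the gas phase comes to 40.8 kcal/mol at B3LYP-D3(BJ)/def2-SVP, 40.0 kcal/mol at B3LYP-D3(BJ)/6-31G(d), 44.9 kcal/mol at M06-2X/6-311+G(d,p), 39.8 kcal/mol at PBE0-D3(BJ)/def2-TZVP and 42.6 kcal/mol at ωB97M-V/def2-TZVP.

B: Take the geometry's own level as the reference. What do the shifts look like?

A: Within the same functional, with B3LYP-D3(BJ)/def2-SVP as the reference, B3LYP-D3(BJ)/6-31G(d)//B3LYP-D3(BJ)/def2-SVP moves the barrier, counted from the reactant at its lowest located minimum, by no more than 0.8 kcal/mol, in electronic energy in the gas phase: the two values count as about the same. Among the other functionals, with B3LYP-D3(BJ)/def2-SVP as the reference, M06-2X/6-311+G(d,p)//B3LYP-D3(BJ)/def2-SVP gives a barrier, counted from the reactant at its lowest located minimum, that is 4.1 kcal/mol higher, in electronic energy in the gas phase. Beside it, with B3LYP-D3(BJ)/def2-SVP as the reference, PBE0-D3(BJ)/def2-TZVP//B3LYP-D3(BJ)/def2-SVP moves the barrier, counted from the reactant at its lowest located minimum, by no more than 1.0 kcal/mol, in electronic energy in the gas phase: the two values count as about the same.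

B: What happens once a medium surrounds the molecule?

A: The calculation has two solvents, each in two continuum models. The barrier, counted from the reactant at its lowest located minimum, rises by 1.1 kcal/mol on the way from the gas phase into a conductor-like polarizable continuum model of acetonitrile, at B3LYP-D3(BJ)/def2-SVP, in electronic energy. For the second model of that solvent, the barrier, counted from the reactant at its lowest located minimum, rises by 1.2 kcal/mol on the way from the gas phase into the SMD (solvation model based on density) continuum model of acetonitrile, at B3LYP-D3(BJ)/def2-SVP, in electronic energy. In the other solvent, the barrier, counted from the reactant at its lowest located minimum, moves by 0.5 kcal/mol on the way from the gas phase into a conductor-like polarizable continuum model of toluene, at B3LYP-D3(BJ)/def2-SVP, in electronic energy: the two values count as about the same. For its second model, the barrier, counted from the reactant at its lowest located minimum, moves by 0.7 kcal/mol on the way from the gas phase into the SMD (solvation model based on density) continuum model of toluene, at B3LYP-D3(BJ)/def2-SVP, in electronic energy: the two values count as about the same.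

B: And where does the step lead?

A: The step has a reaction energy of -14.6 kcal/mol at ωB97M-V/def2-TZVP//B3LYP-D3(BJ)/def2-SVP in the gas phase, in electronic energy, between the minima at the two ends of the path. The step also has a reaction energy of -13.2 kcal/mol at B3LYP-D3(BJ)/def2-SVP in the gas phase, in electronic energy, between the minima at the two ends of the path.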